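The question is how high the barrier of the step `CCc1ccc(/[N:9]=[C:6](\C)[N:8]=[N+:3]=[N-:1])cc1>>CCc1ccc(-[n:9]2[c:6](C)[n:8][n:3][n:1]2)cc1` stands and what its transition state looks like.

The forecaster could see the two structures, the bonds that change, the level and the medium. It could see no energy, no distance, no bond order and no charge from the calculation, so everything it offered had to come from the drawings. Those drawings can be read as follows. In the reactant, N9 carries the para-ethylphenyl ring and is doubly bonded to C6. C6 carries a methyl group and is singly bonded to N8. N8, N3 and N1 make up the azide chain, with a positive formal charge on N3 and a negative formal charge on N1. The two ends of this chain of atoms, N9 and N1, are unconnected in the reactant. The product holds a five-membered ring of four nitrogen atoms and one carbon atom, and the para-ethylphenyl group and the methyl group stay on it as substituents. N9-N1 is the one bond that forms, and no bond is marked as breaking.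

As drawn, from left to right, this step is an azide-tetrazole ring closure.

The forecaster judged this closure to be facile. It expected the main cost to lie in bending the azide chain at N3 from its near-linear shape toward the angle of the ring. The forecaster reasoned that a loss of conjugation would add to that cost. It committed to one value for the barrier from these considerations. The forecaster also reasoned that the closure would be strongly exothermic. By the Hammond argument the transition state should then come early on the path. The forming N9-N1 bond would accordingly be quite long at that point, and the azide would have bent only partly. The forecaster concluded from these two features that the transition state would be early.

Now for the calculation, starting with the energy scale: barriers are counted from the minimum at the reactant end of the path; unless something else is named they are given in electronic energy, in the gas phase, at ωB97M-V/def2-TZVP//B3LYP-D3(BJ)/def2-SVP. Over the whole step, the ring closure comes with a reaction energy in electronic energy between the minima at the two ends of the path at ωB97M-V/def2-TZVP//B3LYP-D3(BJ)/def2-SVP in the gas phase that comes to -18.8 kcal/mol.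

How far does the surrounding medium move the climb? Going from the gas phase to a conductor-like polarizable continuum model of toluene at B3LYP-D3(BJ)/def2-SVP, in electronic energy, moves the barrier, counted from the minimum at the reactant end of the path, by 0.3 kcal/mol, which counts as about the same. Next, going from the gas phase to the SMD (solvation model based on density) continuum model of toluene at B3LYP-D3(BJ)/def2-SVP, in electronic energy, moves the barrier, counted from the minimum at the reactant end of the path, by 1.0 kcal/mol, which counts as about the same. Then, going from the gas phase to a conductor-like polarizable continuum model of acetonitrile at B3LYP-D3(BJ)/def2-SVP, in electronic energy, moves the barrier, counted from the minimum at the reactant end of the path, by 0.7 kcal/mol, which counts as about the same. Finally, going from the gas phase to the SMD (solvation model based on density) continuum model of acetonitrile at B3LYP-D3(BJ)/def2-SVP, in electronic energy, lowers the barrier, counted from the minimum at the reactant end of the path, by 1.3 kcal/mol.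

How high is the climb itself, and how does it read across the functionals? Keeping the structures of the saddle point and of the minima on both sides as B3LYP-D3(BJ)/def2-SVP gave them, the barrier in electronic energy above the minimum at the reactant end of the path in the gas phase is 13.9 kcal/mol at B3LYP-D3(BJ)/def2-SVP, 12.7 kcal/mol at B3LYP/6-31G(d), 15.3 kcal/mol at M06-2X/6-31G(d), 14.5 kcal/mol at PBE0-D3(BJ)/def2-SVP and 14.7 kcal/mol at ωB97M-V/def2-TZVP. The blind forecast of 15.0 kcal/mol for the barrier in electronic energy above the minimum at the reactant end of the path at ωB97M-V/def2-TZVP//B3LYP-D3(BJ)/def2-SVP in the gas phase came out 0.3 kcal/mol too high, which counts as a hit.

The next question concerns the shape of the route from the open chain to the ring. The path runs in one stage. The geometry of the new ring bond comes next. The ring closes through an N9-N1 distance of 1.36 Å at the product end of the path, against an N9-N1 distance of 2.17 Å at the transition state. The forecast of 2.00 Å for N9-N1 came out 0.17 Å too short.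

The electronic side of the closure remains, and it needs its own convention: the bond orders are of Wiberg's kind, in the IAO basis and the charges are IAO charges, at B3LYP-D3(BJ)/def2-SVP. The nitrogen atom that bears the para-ethylphenyl ring has -0.32 e on N9 at the reactant end of the path, then -0.24 e on N9 at the transition state. At the far end of the azide chain, the charge runs from -0.12 e on N1 at the reactant end of the path to -0.07 e on N1 at the transition state.

The bonds of the closing ring complete the account. The new bond carries a bond order of 0.33 for N9-N1. The remaining bonds of the closure show a bond order of 1.14 for C6-N8, a bond order of 1.68 for N9-C6 and a bond order of 2.21 for N3-N1. Expressed as progress along the step, N9-N1 stands at 24% of its change in bond order. The blind forecast that the transition state would be early holds: the transition state is early.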